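`[CH3:1][OH:7].FC[CH:3]=[O:5]>>[CH2:1]=[O:7].FC[CH2:3][OH:5]`

`[CH3:1][OH:7].FC(F)C[CH:3]=[O:5]>>[CH2:1]=[O:7].FC(F)C[CH2:3][OH:5]`

The pair shown is made of two reactions of a single class: from left to right as drawn, an uncatalysed transfer of two hydrogens from an alcohol to a carbonyl group each time.

The single change between the two structures is the group on the carbon bonded to C3: a fluorine atom in the fluoro member, a difluoromethyl group in the difluoromethyl member. In each member the left-hand side holds methanol, with H1 on C1 and H7 on O7, and an aldehyde whose carbonyl group joins C3 and O5. The right-hand side holds formaldehyde and an alcohol with the former H1 on C3 and the former H7 on O5. In both members H1-C3 and H7-O5 form, while H1-C1 and O7-H7 break; C1-O7 rises to a double bond and C3-O5 drops to a single bond. The changed group stands on no atom whose bonds change. On the left-hand side it sits one carbon away from the carbonyl carbon C3 of the aldehyde; on the right-hand side it sits one carbon away from C3 of the alcohol.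

Which member has the lower, that is the more negative, reaction energy is said only for differences above 1.0 kcal/mol; the structures of reactants and products were optimised once, in the gas phase, and both media use them; either member's reaction energy is a difference between the separate, relaxed molecules of the two sides: right-hand side less left-hand side; neither the kind of energy nor the level changes: each number is an electronic reaction energy at B3LYP-D3(BJ)/def2-SVP.

The fluoro member has a reaction energy of 0.1 kcal/mol in the gas phase, the difluoromethyl member one of 1.7 kcal/mol: the fluoro member is lower in reaction energy by 1.6 kcal/mol.

In a conductor-like polarizable continuum model of toluene the fluoro member shows a reaction energy of 0.4 kcal/mol, the difluoromethyl member one of 2.5 kcal/mol; the difference comes to 2.1 kcal/mol, and the lower value belongs to the fluoro member.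

The difluoromethyl member's reaction energy less the fluoro member's equals the energy of an exchange on paper, in which the difluoromethyl member's reaction runs forwards and the fluoro member's backwards.

The fluoro member's reaction energy shifts by +0.3 kcal/mol between the gas phase and the conductor-like model of toluene; the difluoromethyl member's shifts by +0.8 kcal/mol; that takes the difference from +1.6 kcal/mol to +2.1 kcal/mol: a change of 0.5 kcal/mol.

Within the class (242 counted pairs from 215 reactions), signs aside, the median is 0.5 kcal/mol for a reaction energy's shift and 0.3 kcal/mol for a difference's change, and 0.6 kcal/mol bounds the change in eight pairs out of ten; ranking is possible in the gas phase for 153 pairs: in the conductor-like model of toluene the ranking comes out the same in 146, opposite in none, too close to call in 7; this pair is part of that count.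

Looking ahead to the next pair of this class, no correction is applied: the difference in the gas phase is taken over in the conductor-like model of toluene, and eight times out of ten that misses by 0.6 kcal/mol or less; the lower member stays the lower in 146 of 153 pairs that can be ranked; one reaction energy alone shifts by 0.5 kcal/mol in the median, more than the 0.3 kcal/mol of a difference but short of double; the 0.6 kcal/mol reflects how the differences scatter, not how accurate the continuum model is.

This pair: a change of 0.5 kcal/mol in the difference, within the 0.6 kcal/mol that covers eight pairs in ten; the ranking is the same both times: the fluoro member lies lower in the gas phase and in the conductor-like model of toluene.

How often such an estimate holds was counted on some computed cases of the class; for further cases it may hold less often.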